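Question: how high is the barrier, and what does the transition state look like, when `N#C[C:8]#[N+:7][O-:3]` adds across the bromine-bearing double bond of `O=C1C=CC(=O)[C:9](Br)=[CH:5]1` to give `N#CC1=NO[C@H]2C(=O)C=CC(=O)[C@@]12Br`?

The forecaster could see the drawn structures, the list of bonds that change, and the level and medium of the calculation. It could see no energy, no length and no bond order. To fix the names, partner A is `N#C[C:8]#[N+:7][O-:3]`, which bears O3, N7 and C8, and partner B is `O=C1C=CC(=O)[C:9](Br)=[CH:5]1`, which bears C5 and C9. Read off the drawings, C8-C9 forms and O3-C5 forms, so a five-membered ring of O3, N7, C8, C9 and C5 closes onto the six-membered ring of partner B. C8 carries the cyano group. C9 carries the bromine and ends with four non-hydrogen neighbours in the product, while C5 keeps its hydrogen.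

The forecaster reasoned that the cyano group would pull electron density from C8 and make partner A an electrophilic reagent. It thought that the double bond between two carbonyl groups would be short of electrons as well, so that the two partners should make a poor electronic pair. To the forecaster this mismatch should keep the barrier from being very small. It assumed further that bringing two gas-phase molecules into one would add an entropic cost in free energy, and the barrier was guessed from these two contributions. For the geometry, the forecaster argued that the carbon-carbon contact would normally be the tighter of the two in additions of this type. It expected the bromine on C9 to stretch that contact somewhat, and it thought that this would soften the difference between the two contacts but should leave its direction unchanged. The forecaster judged that both contacts would still be removed from their final lengths, and it concluded that the transition state would be central.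

Now the calculation, beginning with geometry. At the saddle point the reacting atoms form a ring of five atoms, and the optimised structure has C8-C9 at 2.16 Å at the transition state. For this carbon-carbon contact, the forecast of 2.25 Å for C8-C9 is 0.09 Å longer than the calculated value and counts as a hit. The other new contact appears as O3-C5 at 2.23 Å. The forecast of 2.35 Å for O3-C5 is 0.12 Å longer than the calculated value and counts as a hit. For reference, the finished ring shows C8-C9 at 1.52 Å at the product end of the path and O3-C5 at 1.45 Å.

How far have the bonds come? A convention is needed here: by bond order is meant the Wiberg bond order in the IAO basis, by charge the IAO charge, at B3LYP-D3(BJ)/def2-SVP. On that measure, C8-C9 has covered 33% of the way to its product bond order at the transition state, and O3-C5 has covered 28% of the way to its product bond order. The computed path adds that along the path the bonds change in one stage, with a synchronicity of 0.91 at the transition state. Regarding the place of the saddle point on the path, the blind forecast that the transition state would be central does not hold: the saddle point is early.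

The energies remain, and their convention comes with them: what follows is free energy (harmonic, 1 atm) at ωB97M-V/def2-TZVP on geometries from B3LYP-D3(BJ)/def2-SVP in the gas phase wherever nothing else is named, with each barrier counted from the separated molecules. The overall change is a reaction energy in free energy (harmonic, 1 atm) between the separate, relaxed molecules of the two sides at ωB97M-V/def2-TZVP//B3LYP-D3(BJ)/def2-SVP in the gas phase that comes to -23.8 kcal/mol. The climb to the saddle point comes out as a barrier of 26.8 kcal/mol in free energy (harmonic, 1 atm) above the separated molecules at ωB97M-V/def2-TZVP//B3LYP-D3(BJ)/def2-SVP in the gas phase. Set against this number, the blind forecast of 22.0 kcal/mol for the barrier in free energy (harmonic, 1 atm) above the separated molecules at ωB97M-V/def2-TZVP//B3LYP-D3(BJ)/def2-SVP in the gas phase lies 4.8 kcal/mol under the calculated value.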